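In `[CH:9]#[N+:3][CH2-:2].NC(=O)[CH:4]=[CH2:6]>>NC(=O)[C@H:4]1[CH2:2][N:3]=[CH:9][CH2:6]1`, C9 of one molecule carries a single hydrogen and is triple-bonded to N3, which bears a formal positive charge; C2, the methylene end on the other side of N3, bears a formal negative charge. The other molecule is an alkene with an amide group on C4 and a terminal methylene carbon, C6. The step drawn here, read from left to right, is a 1,3-dipolar cycloaddition of a nitrile ylide to an alkene. The product is a five-membered ring made up of C4, C2, N3, C9 and C6, with no formal charges. Two bonds are new on the product side: C9-C6 and C2-C4. No bond is gone as drawn. C6-C4 drops to a single bond, and the carbon-nitrogen triple bond of the ylide becomes a double bond in the ring. C2 and C6 are ring methylene carbons. C4 carries the amide group and a hydrogen, and it is drawn as a stereocentre of one configuration. All energies are electronic energies in the gas phase; a reaction energy is the difference between the separate, relaxed molecules of the two sides; the geometries come from B3LYP-D3(BJ)/def2-SVP and stay the same at both levels. This step's reaction energy reads -73.5 kcal/mol at M06-2X/def2-TZVP and -76.7 kcal/mol at ωB97M-V/def2-TZVP; the shift is -3.2 kcal/mol. For this class (262 counted steps), the median shift is -3.8 kcal/mol, with eight of ten between -4.3 kcal/mol and -3.4 kcal/mol; among those counted, this step lies over that span. For a further step of this class, the estimate of the reaction energy at ωB97M-V/def2-TZVP is the value at M06-2X/def2-TZVP less 3.8 kcal/mol, with a margin of 0.5 kcal/mol, that span's farthest reach from its median; such a margin covers the move from one level to the other and says nothing of the error left at the second. For this step the rule yields -73.5 kcal/mol less 3.8 kcal/mol, that is -77.3 kcal/mol, against -76.7 kcal/mol at ωB97M-V/def2-TZVP, 0.6 kcal/mol away, outside the margin.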